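`F/[CH:1]=[CH:9]/[CH:3]=[CH2:7].O=C1C=CC(=O)[CH:8]=[C:4]1F`

I start with what does not change. Both reactions use the partner `O=C1C=CC(=O)[C:4](F)=[CH:8]1`, with fluorine on C4 and hydrogen on C8. Both use a diene whose methylene end is C7 and whose substituted end is C1. I write the bond changes down once, for both. C7-C4 forms. C1-C8 forms. C3-C9 rises to a double bond. C7-C3 drops to a single bond. C9-C1 drops to a single bond. C4-C8 drops to a single bond. The new ring has six atoms: C1, C9, C3, C7, C4 and C8.

Now the one change. The group on C1 is fluoro in the diene `[CH2:7]=[CH:3]/[CH:9]=[CH:1]/F` and methyl in the diene `[CH2:7]=[CH:3]/[CH:9]=[CH:1]/C`. I locate it. C1 gains a bond to C8, and the group sits directly on that reacting atom. I have three questions. What does the swap do to the barrier? Does it alter the progress of C1-C8, the bond at the varied atom? Does it reach C7-C4, at the other end of the diene?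

I take the barrier now, and I fix the ground for it: unless something else is named, an energy here is an electronic energy at ωB97M-V/def2-TZVP on geometries from B3LYP-D3(BJ)/def2-SVP in the gas phase, and a barrier is counted from the separated molecules. From the methyl member to the fluoro member the barrier in electronic energy above the separated molecules at ωB97M-V/def2-TZVP//B3LYP-D3(BJ)/def2-SVP in the gas phase goes up by 2.0 kcal/mol, from 14.1 kcal/mol to 16.1 kcal/mol.

Next I open up the two transition states. Bond orders are Wiberg bond orders in the IAO basis, at B3LYP-D3(BJ)/def2-SVP. The transition state is early in both members.

I go to C1-C8 now, the bond at the varied atom, and to the mean of the two forming bonds. The two members are about the same in the mean share of their change in bond order that the two forming bonds have made and the share of its change in bond order that C1-C8 has made, all at the transition state. I note that and move on.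

Now I check C7-C4, at the methylene end. The share of its change in bond order that C7-C4 has made at the transition state of the methyl member, 44%, is larger than that at the transition state of the fluoro member, 35%.

How evenly do the two new bonds form in each member? The synchronicity at the transition state of the fluoro member, 0.99, is larger than that at the transition state of the methyl member, 0.84. I look inside the fluoro member: C7-C4 and C1-C8 are about equally far along at the transition state of the fluoro member.

Where does the step end? I go to the products. The reaction energy in electronic energy between the separate, relaxed molecules of the two sides at ωB97M-V/def2-TZVP//B3LYP-D3(BJ)/def2-SVP in the gas phase for the methyl member, -43.4 kcal/mol, is higher than that for the fluoro member, -46.2 kcal/mol.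

I finish with the barrier on the geometry's own level, to set beside the one I already have: the barrier in electronic energy above the separated molecules at B3LYP-D3(BJ)/def2-SVP in the gas phase for the methyl member, 7.1 kcal/mol, is lower than that for the fluoro member, 9.4 kcal/mol.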